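`O=S(=O)(c1ccccc1)[CH:7]=[N+:9]=[N-:6].CS[C:4]#[CH:1]>>CS[C:4]1=[CH:1][N:6]=[N:9][C@@H:7]1S(=O)(=O)c1ccccc1`

`O=S(=O)(c1ccccc1)[CH:7]=[N+:9]=[N-:6].C[C:4]#[CH:1]>>C[C:4]1=[CH:1][N:6]=[N:9][C@@H:7]1S(=O)(=O)c1ccccc1`

Read from left to right, both reactions drawn here are of one class: each is a 1,3-dipolar cycloaddition of a diazo compound to an alkyne.

The one change between the two structures is the group on C4: the methylthio member carries a methylthio group there, bound through its sulfur atom, and the methyl member carries a methyl group, bound through its carbon atom. The diazo partner is the same molecule in both members. Its C7 bears one hydrogen and a phenylsulfonyl group and is doubly bonded to N9, which has a formal positive charge; N9 is doubly bonded to the terminal N6, which has a formal negative charge. The other partner is a terminal alkyne with the triple bond C4-C1 and one hydrogen on C1; in the methyl member this alkyne is propyne. In both members two new bonds form, C7-C4 and N6-C1, and no pair of atoms loses its connection. C7-N9 drops to a single bond, and C4-C1 drops to a double bond. The varied group sits on C4, one end of the new bond C7-C4. Each product is a neutral five-membered ring of C7, C4, C1, N6 and N9, with a double bond between C4 and C1 and another between N6 and N9. In that ring C7 is a stereocentre bearing hydrogen and the phenylsulfonyl group, next to the C4 that carries the varied group.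

Both kinds of energy are asked on one set of geometries, optimised at B3LYP-D3(BJ)/def2-SVP, with the harmonic frequencies from there; the level B3LYP-D3(BJ)/def2-SVP and the gas phase hold for every barrier here; gaps of 1.0 kcal/mol or less are left uncalled; for either member a barrier is the height above the separated molecules; a free energy here means 298.15 K and an ideal gas at 1 atm for every molecule; the free energy, unlike the electronic energy, counts that two separate molecules give up free motion to reach one saddle point.

For the methylthio member the barrier in electronic energy is 9.8 kcal/mol, for the methyl member it is 13.1 kcal/mol, a gap of 3.3 kcal/mol with the methylthio member as the lower.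

In free energy the barrier is 23.6 kcal/mol for the methylthio member and 26.1 kcal/mol for the methyl member: the two lie 2.5 kcal/mol apart, and the methylthio member has the lower barrier.

Between electronic energy and free energy the two barriers move by +13.8 kcal/mol (the methylthio member) and +13.0 kcal/mol (the methyl member); with its sign, as the methyl member's barrier less the methylthio member's, the gap reads +3.3 kcal/mol and then +2.5 kcal/mol: a move of 0.8 kcal/mol.

Over 327 counted pairs, made of 313 reactions of this class, a gap moves by 0.6 kcal/mol in the median where a barrier moves by 12.8 kcal/mol (sizes alone), and by 1.1 kcal/mol or less in eight pairs of ten; among the 226 pairs with a called gap in electronic energy the order is the same in free energy for 196, the other way round for none and too close to call for 30; the count holds this pair too.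

Turning to a further pair of the class, the gap in free energy is estimated as the gap in electronic energy, plus or minus 1.1 kcal/mol in eight cases of ten; a barrier by itself moves by 12.8 kcal/mol in the median, at least twice as far as a gap (0.6 kcal/mol); how true the harmonic treatment is lies outside these numbers.

This pair's own move of the gap, 0.8 kcal/mol, lies within the 1.1 kcal/mol of eight in ten; the methylthio member has the lower barrier in electronic energy and in free energy alike: the order holds.

How often such an estimate holds was counted on some computed cases of the class; for further cases it may hold less often.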